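The reactant `C/[N:8]=[N+:7](\C)[N-:4]C(C)=O` is a chain of three nitrogens. N4 bears the formal negative charge and an acetyl group, N7 bears the formal positive charge and a methyl group, and N8 bears a second methyl group. Its partner, `[CH:6]#[C:3]Cl`, has chlorine on C3 and hydrogen on C6. The reaction as drawn is `CC(=O)[N-:4]/[N+:7](C)=[N:8]/C.Cl[C:3]#[CH:6]>>CC(=O)[N:4]1[N:7](C)[N:8](C)[CH:6]=[C:3]1Cl`. N8-C6 and N4-C3 form, N8-N7 drops to a single bond, and the triple bond C6-C3 becomes a double bond. The product `CC(=O)N1C(Cl)=CN(C)N1C` contains a five-membered ring.

The second member starts from `C/[N:8]=[N+:7](\C)[N-:4]C(=O)C(F)(F)F` and the same alkyne. It differs in one group: a trifluoroacetyl group stands on N4 in place of the acetyl group. The change therefore sits on an atom that gains a bond, and the three fluorines stand on a carbon two bonds away from N4.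

The forecaster reasoned that the negative charge on N4 would spread into the adjacent carbonyl. A trifluoromethyl group beside that carbonyl should make it a stronger acceptor and pull down the donor orbital of the chain. The forecaster thought that chloroacetylene would be a fairly neutral partner, and it reasoned that the step would depend on how readily the nitrogen ends give up electron density. Tying the lone pair on N4 to a stronger acceptor should make the new bond at N4 harder to form. The forecaster concluded that the acetyl member would have the lower barrier. The forecaster reasoned that the effect would have to pass through the carbonyl, and it judged that the gap would be clear but not dramatic.

What follows is electronic energy at ωB97M-V/def2-TZVP on geometries from B3LYP-D3(BJ)/def2-SVP in the gas phase wherever nothing else is named, with each barrier counted from the separated molecules. The blind forecast that the acetyl member would have the lower barrier holds: the barrier in electronic energy above the separated molecules at ωB97M-V/def2-TZVP//B3LYP-D3(BJ)/def2-SVP in the gas phase for the acetyl member, 12.6 kcal/mol, is lower than that for the trifluoroacetyl member, 13.9 kcal/mol. The barrier in electronic energy above the separated molecules at ωB97M-V/def2-TZVP//B3LYP-D3(BJ)/def2-SVP in the gas phase of the acetyl member lies 1.3 kcal/mol below that of the trifluoroacetyl member. As to size, the blind forecast of 2.5 kcal/mol for the gap by which the acetyl member would lie below the other, both barriers taken in electronic energy above the separated molecules at ωB97M-V/def2-TZVP//B3LYP-D3(BJ)/def2-SVP in the gas phase, came out 1.2 kcal/mol too large, which counts as a hit.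

The transition states come next, beginning at the atom that bears the changed group. By bond order is meant the Wiberg bond order in the IAO basis, by charge the IAO charge, at B3LYP-D3(BJ)/def2-SVP. The charge on N4 at the transition state of the acetyl member, -0.29 e, is more negative than that at the transition state of the trifluoroacetyl member, -0.26 e. The atom it bonds to is C3, and there the charge on C3 at the transition state of the acetyl member, -0.13 e, is more negative than that at the transition state of the trifluoroacetyl member, -0.09 e. For the other end of the ring and for the progress of the new bonds, the two members are about the same in the mean share of their change in bond order that the two forming bonds have made, the charge on N8, the charge on C6 and the synchronicity, all at the transition state. On the position along the path, the transition state is early in both members.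

At the end of the step, the reaction energy in electronic energy between the separate, relaxed molecules of the two sides at ωB97M-V/def2-TZVP//B3LYP-D3(BJ)/def2-SVP in the gas phase for the acetyl member, -66.6 kcal/mol, is lower than that for the trifluoroacetyl member, -63.2 kcal/mol. Last comes the level used for the geometries, where the barrier in electronic energy above the separated molecules at B3LYP-D3(BJ)/def2-SVP in the gas phase for the trifluoroacetyl member, 8.3 kcal/mol, is higher than that for the acetyl member, 7.0 kcal/mol.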